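This case is best approached through the substituents on the reacting atoms. In the pyrone `O=c1o[cH:7][cH:9][cH:3][cH:5]1`, C7 is bonded to the ring oxygen and C5 to the ring's carbonyl carbon, with C9 and C3 lying between them. In the alkene `COC(=O)[C:4](Cl)=[CH2:6]`, C4 carries a chlorine and the methyl ester group, while C6 is a methylene end. As drawn, the reaction is `O=c1o[cH:7][cH:9][cH:3][cH:5]1.COC(=O)[C:4](Cl)=[CH2:6]>>COC(=O)[C@@:4]1(Cl)[C@H:5]2C(=O)O[C@H:7]([CH:9]=[CH:3]2)[CH2:6]1`.

The step drawn here, read from left to right, is a Diels-Alder reaction of a 2-pyrone with an alkene.

Two bonds form, C5-C4 and C7-C6. C3-C9 rises to a double bond, and C4-C6 drops to a single bond. In the product, C5 and C7 are bridgeheads joined by three bridges: the lactone unit, C3 with C9, and C4 with C6. C4 keeps both its chlorine and its ester group.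

From these structures one would expect the two ends of each partner to differ. The forecaster reasoned, mistakenly, that the ring oxygen would make C7 the electron-rich end of the diene and C5 the poorer one, when in fact that oxygen makes the far end, C5, the richer one. It reasoned that the ester and the chlorine would draw electrons from C4 and make C6 the electrophilic end. On that pairing, C7 with C6 should be the contact that develops first. The forecaster judged that C5-C4 would lag at the fully substituted C4 and close only as the path descends. The forecaster reasoned that a moderately activated alkene and the stabilisation lost by the pyrone would set the height of the barrier. The forecaster pictured a single concerted event with no intermediate. That event should pass through a transition state at a central position.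

Two conventions apply to the path. Unless something else is named, an energy here is an electronic energy at B3LYP-D3(BJ)/def2-SVP in the gas phase and a barrier is counted from the complex of the two partners. The bond orders are of Wiberg's kind, in the IAO basis.

Take C5-C4 and C7-C6 at the opening of the stretch: at 2% of the stretch of the path in which the bonds change, the electronic energy at B3LYP-D3(BJ)/def2-SVP in the gas phase is 9.3 kcal/mol above the complex of the two partners, with C5-C4 at 2.85 Å (bond order 0.03), C7-C6 at 2.51 Å (0.08).

Where does the transition state lie? The transition state lies at 41% of the stretch of the path in which the bonds change. The blind forecast that the transition state would be central does not hold: at the transition state the two forming bonds stand, on average, at 39% of their change in bond order; under 40% counts as early and over 60% as late, so it is early; the per cent of the stretch measures something else, the place on the way.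

Which of the two forming bonds stands nearer completion at that point? At the transition state, C5-C4 is less advanced than C7-C6.

How high is the climb? The calculation gives a barrier of 26.0 kcal/mol at ωB97M-V/def2-TZVP//B3LYP-D3(BJ)/def2-SVP in the gas phase, in electronic energy, above the complex of the two partners. Beside it stands a barrier of 23.0 kcal/mol at B3LYP-D3(BJ)/def2-SVP in the gas phase, in electronic energy, above the complex of the two partners. The blind forecast of 22.0 kcal/mol for the barrier in electronic energy above the complex of the two partners at B3LYP-D3(BJ)/def2-SVP in the gas phase came out 1.0 kcal/mol too low, which counts as a hit.

Do C7-C6 and C5-C4 change together or one after the other? The blind forecast that C7-C6 would change before C5-C4 along the path holds: along the path C7-C6 changes before C5-C4. C7-C6 has made half of its change by 40% of the stretch of the path in which the bonds change, and C5-C4 has made half of its change by 61% of that stretch. The blind forecast that the path would run in one stage holds: along the path the bonds change in one stage.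

On the far side of the saddle, C5-C4 and C7-C6 are the bonds to read again: at 77% of the stretch of the path in which the bonds change, the electronic energy at B3LYP-D3(BJ)/def2-SVP in the gas phase is 7.8 kcal/mol above the complex of the two partners, with C5-C4 at 2.10 Å (bond order 0.63), C7-C6 at 1.59 Å (0.92).

The path goes on beyond the point at 77% of that stretch: the energy there is still 21.3 kcal/mol above the minimum at the product end of the path. The step has a reaction energy of -13.5 kcal/mol at B3LYP-D3(BJ)/def2-SVP in the gas phase, in electronic energy, between the minima at the two ends of the path. With the geometries unchanged, a better level, ωB97M-V/def2-TZVP, gives this step a reaction energy of -20.9 kcal/mol.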